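A: Start from the drawing, `C[C:4]1([NH2:5])[N:8]=[CH:2][O:9][CH:7]=[CH:10]1`. It is a six-membered ring. C4 is the one saturated ring carbon, and it carries a methyl group and the amino nitrogen N5. Its ring neighbours are N8 and C10. C10 is double-bonded to C7, and C7 hangs on the ring oxygen O9. C2 sits between O9 and N8.

B: And the products?

A: `C/[C:4]([NH2:5])=[N:8]/[CH:2]=[O:9]` and `[CH:7]#[CH:10]`. C4-C10 breaks and C7-O9 breaks. C7-C10 rises to a triple bond. In the chain that is left, C2-O9 rises to a double bond, C2-N8 drops to a single bond, and C4-N8 rises to a double bond.

B: What would one say from the structures alone?

A: The forecaster pictured a cycloreversion, the reverse of a cycloaddition, and expected it to run in one stage through one transition state.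

B: Did it give an order to the two breaking bonds?

A: The forecaster mistook the carbon-oxygen bond at C7 for the weaker of the two, though that vinylic bond is strong and C4-C10 is weakened by the nitrogens on C4. It thought that in the reverse sense the amino-bearing C4 would bond to the alkyne first and the oxygen would close last. The forecaster concluded that C7-O9 would change before C4-C10.

B: And the position of the transition state?

A: The forecaster judged the alkyne to be a costly fragment and expected an endothermic step. It reasoned that the transition state should therefore be late. The forecaster thought such cycloreversions demanding, and expected a barrier at the upper end for steps of this kind.

B: Then walk the path. Conventions before numbers, please.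

A: For what follows, energies are given in electronic energy at B3LYP-D3(BJ)/def2-SVP in the gas phase, unless something else is named, and a barrier is counted from the minimum at the reactant end of the path. Also, the bond orders are of Wiberg's kind, in the IAO basis.

B: Where do the two ring bonds stand near the start of the stretch?

A: In the calculation, at 3% of the stretch of the path in which the bonds change the electronic energy at B3LYP-D3(BJ)/def2-SVP in the gas phase is 13.4 kcal/mol above the minimum at the reactant end of the path, with C4-C10 at 1.64 Å (bond order 0.92), C7-O9 at 1.46 Å (0.96).

B: How many stages does the path have?

A: The blind forecast that the path would run in one stage holds: the path has a single stage.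

B: Next I would look at each breaking bond by itself.

A: For the carbon-carbon bond, C4-C10 is half changed at 47% of the stretch of the path in which the bonds change. For the carbon-oxygen bond, C7-O9 is half changed at 47% of that stretch.

B: So, the sequence.

A: On that question, the blind forecast that C7-O9 would change before C4-C10 along the path does not hold: along the path C4-C10 and C7-O9 change together.

B: Where does the saddle point fall?

A: Computed, the transition state comes at 57% of the stretch of the path in which the bonds change. As to its position: the blind forecast that the transition state would be late holds: judged by how far the bond changes have come, the transition state is late.

B: How high is it?

A: The top of the path corresponds to a 57.5 kcal/mol barrier in electronic energy above the minimum at the reactant end of the path at B3LYP-D3(BJ)/def2-SVP in the gas phase. A second level on the same geometry yields a 61.1 kcal/mol barrier in electronic energy above the minimum at the reactant end of the path at ωB97M-V/def2-TZVP//B3LYP-D3(BJ)/def2-SVP in the gas phase.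

B: And against what was said beforehand?

A: For the height, the blind forecast of 40.0 kcal/mol for the barrier in electronic energy above the minimum at the reactant end of the path at B3LYP-D3(BJ)/def2-SVP in the gas phase came out 17.5 kcal/mol too low.

B: What is left of the ring at the product end of the stretch?

A: There, at 99% of the stretch of the path in which the bonds change the electronic energy at B3LYP-D3(BJ)/def2-SVP in the gas phase is 42.1 kcal/mol above the minimum at the reactant end of the path, with C4-C10 at 2.52 Å (bond order 0.05), C7-O9 at 2.31 Å (0.07).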